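What exactly changes between the two sides of this step?

Take the drawing first: `CCCC[C@:7]1([Cl:8])[N:2]=[N:5]1>>CCCC[C:7][Cl:8].[N:2]#[N:5]`. Start at C7, the carbon that reacts: it bears a straight butyl chain, joined through a methylene group, and the chlorine Cl8, and its other two bonds run to N2 and N5. Neither nitrogen carries a substituent, and no atom has a formal charge on either side.

The step drawn here, read from left to right, is a loss of dinitrogen from a diazirine to a carbene.

The left side is one molecule, `CCCC[C:7]1([Cl:8])[N:2]=[N:5]1`, whose three-membered ring consists of C7, N2 and N5, with a double bond between the two nitrogens. The right side is two molecules. One is `CCCC[C:7][Cl:8]`, the carbene, where C7 has two bonds as drawn. The other is `[N:2]#[N:5]`, dinitrogen. Two bonds break, C7-N2 and C7-N5, and the ring is gone with them. No bond forms between atoms that were apart on the left. N2-N5 rises from a double to a triple bond.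

Throughout this class one molecule becomes two; everything here is at B3LYP-D3(BJ)/def2-SVP in the gas phase, the geometries and harmonic frequencies too; both reaction energies are taken between the separate, relaxed molecules of the two sides, the reactant side's energy being taken off the product side's; free energies are for ideal gases at 298.15 K, each species at 1 atm. The electronic reaction energy of this step, 15.3 kcal/mol, becomes 0.2 kcal/mol in free energy: the correction amounts to -15.1 kcal/mol. The entropy term alone comes to -12.0 kcal/mol: two molecules move and turn freely where one did, and what was vibration is now free motion; the rest of the correction, -3.1 kcal/mol, is zero-point energy and thermal enthalpy. Over 8,144 computed steps of every class in which one molecule becomes two (up to 24 non-hydrogen atoms), the corrections centre on a median of -15.1 kcal/mol, with four in five between -17.1 kcal/mol and -13.3 kcal/mol; without a class to go by, the estimate is the electronic reaction energy less 15.1 kcal/mol, give or take 2.0 kcal/mol. The margin is too narrow for some kinds of splitting, though, which take off about 18 kcal/mol. In this one class 107 steps are counted: median correction -14.3 kcal/mol, four fifths of them between -14.8 kcal/mol and -12.9 kcal/mol; this step lies under that range. On a further step of the class the estimate of the reaction energy in free energy is its electronic reaction energy less 14.3 kcal/mol, give or take 1.4 kcal/mol, that range's farthest reach from its median; such a margin covers the correction alone and says nothing of how accurate either reaction energy is. On this step the rule by the count of molecules gives 0.2 kcal/mol, which is the computed value to the tenth. With the class known, 15.3 kcal/mol less 14.3 kcal/mol comes to 1.0 kcal/mol, which leaves 0.8 kcal/mol to the computed 0.2 kcal/mol, inside the class's margin of 1.4 kcal/mol; on this step the rule by the count of molecules is the closer of the two; since the class's margin is the longer side of the class's range, a step beyond the end nearer the median can still lie inside that margin. This step's electronic reaction energy is better taken from ωB97M-V/def2-TZVP, which on the same geometries gives +9.2 kcal/mol. In free energy that makes -5.9 kcal/mol, which is downhill, not uphill.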